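What the forecaster could see was the drawing, the bonds that change, the level of theory, the medium and the question asked. It saw no number from the calculation. The drawing is this: `CC(C)/[CH:8]=[S+:4]/[O-:6].C[C:1](C)=[CH:9]C(F)F>>CC(C)[C@@H:8]1[S:4][O:6][C:1](C)(C)[C@H:9]1C(F)F`. The step drawn here, read from left to right, is a 1,3-dipolar cycloaddition of a sulfine (a thiocarbonyl oxide) to an alkene. Partner A is `CC(C)/[CH:8]=[S+:4]/[O-:6]`, which bears S4, O6 and C8, and partner B is `C[C:1](C)=[CH:9]C(F)F`, which bears C1 and C9.

A synthetic chemist starts by walking over the structures. C8 carries the isopropyl group and is double-bonded to S4, and O6 sits on that sulfur. C1 carries two methyl groups, C9 carries the difluoromethyl group, and a double bond joins C1 to C9. Two bonds form: C8-C9 closes one side of the new ring and O6-C1 closes the other. As drawn, C8-S4 drops to a single bond and C9-C1 drops to a single bond. S4 and O6 are joined on both sides of the arrow. Walk round the product ring and you meet C8, S4, O6, C1 and C9, five atoms, with the sulfur and the oxygen next to each other.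

The forecaster judged the sulfine a modest dipole. It judged the alkene neither strongly electron-rich nor strongly electron-poor. The forecaster reasoned that the trisubstituted double bond would be hard to approach. From those three points the barrier should stand above that of a simple unhindered dipole and beneath that of a stepwise process.

The forecaster thought of C8 as the nucleophilic end of the dipole and of O6 as the less nucleophilic end, which is probably mistaken, as a sulfine is usually more nucleophilic at its oxygen. It reasoned that the difluoromethyl group would draw density from C9 and make that carbon the place to receive C8, but this polarity is probably mistaken too, as C1 should be the more electrophilic carbon of the alkene. It reasoned that the two methyl groups on C1 would help that carbon carry positive character. The forecaster concluded that C8-C9 would run ahead of O6-C1 and that O6-C1 would still be the longer of the two at the transition state. The forecaster pictured a central transition state overall.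

Now to the calculation. Along the path the bonds change in one stage. The transition state is the exo one, and its reacting atoms form a ring of five atoms.

For the energies, the level is ωB97X-D/def2-TZVP//B3LYP-D3(BJ)/def2-SVP in the gas phase and the energies are given in enthalpy, unless something else is named; a barrier is counted from the complex of the two partners. What does it cost to bring the two molecules into position? The 13.8 kcal/mol of electronic energy to distort partner A, the 9.8 kcal/mol of electronic energy to distort partner B and the electronic interaction energy of -19.5 kcal/mol between them add up to the barrier of 4.1 kcal/mol in electronic energy above the separated molecules at B3LYP-D3(BJ)/def2-SVP in the gas phase. The calculation arrives at a barrier of 24.9 kcal/mol in enthalpy above the complex of the two partners at ωB97X-D/def2-TZVP//B3LYP-D3(BJ)/def2-SVP in the gas phase. The blind forecast of 19.0 kcal/mol for the barrier in enthalpy above the complex of the two partners at ωB97X-D/def2-TZVP//B3LYP-D3(BJ)/def2-SVP in the gas phase lies 5.9 kcal/mol under the calculated value. The whole step comes out at a reaction energy of -24.1 kcal/mol in enthalpy between the minima at the two ends of the path at ωB97X-D/def2-TZVP//B3LYP-D3(BJ)/def2-SVP in the gas phase.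

Next comes the geometry of the saddle point, the part a chemist would like to hold in the hand. The optimised structure has C8-C9 at 2.25 Å at the transition state. The forecast of 2.25 Å for C8-C9 is exactly the calculated value and counts as a hit. The same structure has O6-C1 at 2.24 Å. The forecast of 2.45 Å for O6-C1 is 0.21 Å longer than the calculated value. In the finished ring the path arrives at C8-C9 at 1.55 Å at the product end of the path and O6-C1 at 1.44 Å.

Lengths give one view of the bonds, and bond orders give another. For those, the charges are IAO charges and the bond orders are of Wiberg's kind, in the IAO basis, at B3LYP-D3(BJ)/def2-SVP. The bond order of C8-C9 at the transition state, 0.37, is larger than that of O6-C1, 0.26. The bonds of the two partners carry a C8-S4 bond order of 1.33 at the transition state, a C9-C1 bond order of 1.46 and an S4-O6 bond order of 1.13. Charge passes between the two molecules as well: partner B has given up 0.08 e of charge at the transition state, and partner A has taken up 0.08 e of charge at the transition state.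

How far have the forming bonds come? C8-C9 has covered 37% of the way to its product bond order at the transition state, and O6-C1 has covered 28% of the way to its product bond order. The two forming bonds have made 33% of their change in bond order on average. The blind forecast that the transition state would be central does not hold: this is an early transition state.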